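The labels in `[CH2:2]=[S+:1][O-:3].C[C:6](C)=[CH:9]c1ccncc1>>C[C:6]1(C)[O:3][S:1][CH2:2][C@@H:9]1c1ccncc1` name the bonds that have to be made and broken. As drawn, from left to right, this step is a 1,3-dipolar cycloaddition of a sulfine (a thiocarbonyl oxide) to an alkene. Two bonds form: C2-C9 and O3-C6. In the sulfine `[CH2:2]=[S+:1][O-:3]`, the methylene carbon C2 is doubly bonded to S1, which carries the formal positive charge, and S1 is singly bonded to O3, which carries the formal negative charge. C2 and O3 are the two ends of this three-atom chain, with S1 in the middle, and they are the atoms that bond to the alkene. C2-S1 drops to a single bond. In the alkene `C[C:6](C)=[CH:9]c1ccncc1`, the double bond is C9-C6, and it drops to a single bond. C6 carries two methyl groups; C9 carries one hydrogen and a pyridine ring, joined through the ring carbon opposite the ring nitrogen. The product `C[C:6]1(C)[O:3][S:1][CH2:2][C@@H:9]1c1ccncc1` is an uncharged five-membered ring of the atoms C6, O3, S1, C2 and C9, and C9 is drawn as a stereocentre. Each barrier stands above the separated molecules; the level is B3LYP-D3(BJ)/def2-SVP throughout, and the kind of energy is electronic; nothing was optimised in a solvent model: the gas-phase geometries are kept, and the energy in such a model is computed on them as they are. The barrier of this step is 7.3 kcal/mol in the gas phase, 8.5 kcal/mol in a conductor-like polarizable continuum model of toluene: a change of +1.2 kcal/mol. In the class as counted, 492 steps, the barrier shifts by a median of +1.3 kcal/mol, in eight of ten steps by +0.7 kcal/mol to +1.9 kcal/mol; this step belongs to those counted and lies within that span. When a further step of the class is taken up, add 1.3 kcal/mol to its barrier in the gas phase to estimate the one in the conductor-like model of toluene; the margin on that is 0.6 kcal/mol (so far does the span reach from its median); that margin is on the change of medium alone. Carried out on this step, the rule gives 7.3 kcal/mol plus 1.3 kcal/mol, that is 8.6 kcal/mol; computed in the conductor-like model of toluene, the barrier is 8.5 kcal/mol; the two lie 0.1 kcal/mol apart, inside the margin; the barrier in the gas phase, left as it is, lies 1.2 kcal/mol from the value computed in the conductor-like model of toluene. Oxidised sulfur needs a larger basis than def2-SVP. B3LYP-D3(BJ)/def2-SVP puts this step's gas-phase barrier too low: on the same geometries ωB97M-V/def2-TZVP gives 18.0 kcal/mol.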